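`CC[C@@H:7](CC(=O)OC)[C:9](=O)[CH:4]=[N+:2]=[N-:6]`

The question is what exchanging the (methoxycarbonyl)methyl group on C7 for an isobutyl group does to the barrier of this step and to its transition state.

The two reactants are `CC[C@@H:7](CC(=O)OC)[C:9](=O)[CH:4]=[N+:2]=[N-:6]` and `CC[C@@H:7](CC(C)C)[C:9](=O)[CH:4]=[N+:2]=[N-:6]`. In both, C7 carries a hydrogen, an ethyl group and the varied group, and it is bonded to the carbonyl carbon C9. C9 is bonded to C4, which bears one hydrogen and the diazo unit of N2 and N6. For the (methoxycarbonyl)methyl member the labelled reaction is `CC[C@@H:7](CC(=O)OC)[C:9](=O)[CH:4]=[N+:2]=[N-:6]>>CC[C@@H:7](CC(=O)OC)[CH:4]=[C:9]=O.[N:2]#[N:6]`. C7-C9 breaks, C7-C4 forms and C4-N2 breaks in the same step, and C9-C4 rises to a double bond in the ketene and N2-N6 to a triple bond in dinitrogen. The varied group sits on C7, an atom that loses one bond and gains another. In both members it joins C7 through a methylene, and beyond that methylene stands an ester group in one and an isopropyl end in the other.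

From the structures, the forecaster reasoned that the barrier would depend on how well C7 could support the positive character building up as it migrates. It reasoned that the ester group should pull electron density from C7 through the methylene. The isobutyl chain was expected to push density toward C7 as a plain alkyl branch. The forecaster also thought that the ester carbonyl might align its dipole against the diazo dipole and settle the reactant a little. The forecaster concluded that the isobutyl member would have the lower barrier, and it guessed a size for the gap.

The level is ωB97M-V/def2-TZVP//B3LYP-D3(BJ)/def2-SVP in the gas phase and the energies are given in electronic energy, unless something else is named; a barrier is counted from the reactant at its lowest located minimum. The blind forecast that the isobutyl member would have the lower barrier does not hold: the barrier in electronic energy above the reactant at its lowest located minimum at ωB97M-V/def2-TZVP//B3LYP-D3(BJ)/def2-SVP in the gas phase for the isobutyl member, 33.7 kcal/mol, is higher than that for the (methoxycarbonyl)methyl member, 31.4 kcal/mol. As to the size of the difference, the blind forecast of 1.2 kcal/mol for the gap by which the isobutyl member would lie below the other, both barriers taken in electronic energy above the reactant at its lowest located minimum at ωB97M-V/def2-TZVP//B3LYP-D3(BJ)/def2-SVP in the gas phase, came out 3.5 kcal/mol too large. In the calculation, the barrier in electronic energy above the reactant at its lowest located minimum at ωB97M-V/def2-TZVP//B3LYP-D3(BJ)/def2-SVP in the gas phase of the isobutyl member lies 2.3 kcal/mol above that of the (methoxycarbonyl)methyl member.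

Now the transition states, taken bond by bond. Bond orders are Wiberg bond orders in the IAO basis, at B3LYP-D3(BJ)/def2-SVP. The group stands on C7. The bonds to ask about are the two at that atom, C7-C9 and C7-C4. The optimised structures place C7-C4 at 2.24 Å and C7-C9 at 1.61 Å and C4-N2 at 2.18 Å at the transition state of the (methoxycarbonyl)methyl member, and they place C7-C4 at 2.25 Å and C7-C9 at 1.61 Å and C4-N2 at 2.09 Å at the transition state of the isobutyl member. The two members are about the same in the C7-C4 distance, the C7-C9 distance, the mean share of their change in bond order that the three forming and breaking bonds have made and the synchronicity, all at the transition state.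

That leaves the bond to nitrogen. C4-N2 at the transition state of the (methoxycarbonyl)methyl member, 2.18 Å, is longer than that bond at the transition state of the isobutyl member, 2.09 Å.

Each member's own bonds come next. C4-N2 is further along than C7-C4 at the transition state of the (methoxycarbonyl)methyl member, and C4-N2 is further along than C7-C9 at the transition state of the (methoxycarbonyl)methyl member. At the transition state of the isobutyl member, C7-C4 is less advanced than C4-N2, and at the transition state of the isobutyl member, C7-C9 is less advanced than C4-N2. On the position along the path, the transition state is early in both members.

The step ends at the ketene and dinitrogen, and the reaction energy in electronic energy between the separate, relaxed molecules of the two sides at ωB97M-V/def2-TZVP//B3LYP-D3(BJ)/def2-SVP in the gas phase for the (methoxycarbonyl)methyl member, -32.9 kcal/mol, and that for the isobutyl member, -32.4 kcal/mol, are about the same. Each member also has a second barrier to set beside the first. The barrier in electronic energy above the reactant at its lowest located minimum at B3LYP-D3(BJ)/def2-SVP in the gas phase for the (methoxycarbonyl)methyl member, 41.9 kcal/mol, and that for the isobutyl member, 41.8 kcal/mol, are about the same.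

Does the C4-N2 distance at the transition state go along with the barrier here?

In this pair the lower barrier in electronic energy above the reactant at its lowest located minimum at ωB97M-V/def2-TZVP//B3LYP-D3(BJ)/def2-SVP in the gas phase goes with the longer C4-N2 distance at the transition state.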